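The forecaster saw only the drawn structures, the list of bonds that change, the level and the medium, and no number of the calculation. The reaction as drawn is `C=[C:1](/[N:5]=[C:8](/C)N)[N:6](C)C>>C=[C:1]=[N:5][C:8](C)(N)[N:6](C)C`. In the reactant, C1 carries a methylene end and is bonded to N5 and to N6, the nitrogen of the dimethylamino group. C8 carries a methyl group and a free amino group, and a double bond joins it to N5. In the product, the dimethylamino group stands on C8 beside the methyl and amino groups, and N5 links C8 to C1. N6-C8 forms and N6-C1 breaks. C1-N5 rises to a double bond and C8-N5 drops to a single bond. The atoms C1, N5, C8 and N6 make up the four-membered ring of the transition state.

The forecaster reasoned that a shift through so tight a four-centre arrangement should be costly. It reasoned that the lone pair of N6 would have to point at C8 with N6-C1 still partly intact, and that overlap would be poor on both sides. The forecaster judged that the amino and methyl groups would leave C8 a poor acceptor for the incoming nitrogen. It also expected the amino group to stabilise the reactant far more than the product. The forecaster thought the product would give up a conjugated vinyl amidine for a ketenimine on a carbon with two nitrogen substituents, and it expected the step to be uphill. The forecaster concluded that an uphill step through such a ring should have a late transition state. That picture would put the breaking N6-C1 already long and the forming N6-C8 close to its final length. The forecaster inferred a value for the barrier from this argument, and it inferred a distance for each of the two bonds.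

For the energies, the level is M06-2X/def2-TZVP//B3LYP-D3(BJ)/def2-SVP in the gas phase and the energies are given in electronic energy, unless something else is named; a barrier is counted from the minimum at the reactant end of the path. The calculation gives a 55.7 kcal/mol barrier in electronic energy above the minimum at the reactant end of the path at M06-2X/def2-TZVP//B3LYP-D3(BJ)/def2-SVP in the gas phase. The blind forecast of 44.0 kcal/mol for the barrier in electronic energy above the minimum at the reactant end of the path at M06-2X/def2-TZVP//B3LYP-D3(BJ)/def2-SVP in the gas phase came out 11.7 kcal/mol too low. The step as a whole carries a reaction energy in electronic energy between the minima at the two ends of the path at M06-2X/def2-TZVP//B3LYP-D3(BJ)/def2-SVP in the gas phase that comes to 21.9 kcal/mol.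

Geometry comes next, starting with the bond that is lost. The dimethylamino nitrogen begins on C1, with N6-C1 at 1.39 Å at the reactant end of the path. Then comes N6-C1 at 1.87 Å at the transition state. The forecast of 2.05 Å for N6-C1 came out 0.18 Å too long. The bond that forms is the second distance to check. The new bond stands as N6-C8 at 1.62 Å. The forecast of 1.90 Å for N6-C8 came out 0.28 Å too long. Subsequently the path reaches N6-C8 at 1.47 Å at the product end of the path.

The charges are IAO charges and the bond orders are of Wiberg's kind, in the IAO basis, at B3LYP-D3(BJ)/def2-SVP. On the migrating nitrogen, the calculation sets a charge of -0.18 e on N6 at the reactant end of the path beside a charge of -0.15 e on N6 at the transition state. For the carbon that receives this nitrogen, the pair is a charge of 0.28 e on C8 at the reactant end of the path and a charge of 0.34 e on C8 at the transition state. The carbon that releases it has a charge of 0.21 e on C1 at the reactant end of the path and a charge of 0.25 e on C1 at the transition state. The bonds at the migrating nitrogen carry N6-C8 with a bond order of 0.79 and N6-C1 with a bond order of 0.47. The two bonds to the central nitrogen of the chain carry C8-N5 with a bond order of 0.99 and C1-N5 with a bond order of 1.63. How far along the path does this structure stand? N6-C8 has covered 81% of the way to its product bond order, and N6-C1 has covered 60% of the way to its product bond order. Here the two forming and breaking bonds have made 70% of their change in bond order on average, with a synchronicity of 0.86 at the transition state. The blind forecast that the transition state would be late holds: this is a late transition state.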